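`C1CC1[C:5]#[N+:9][O-:1].CN(C)[C:7]#[C:2]C`

Bonds to make: C5-C7 and O1-C2, in `C1CC1[C:5]#[N+:9][O-:1].CN(C)[C:7]#[C:2]C>>CN(C)[c:7]1[c:5](C2CC2)[n:9][o:1][c:2]1C`. No bond has to be broken outright. Start with the left-hand molecule. C5 carries a three-membered carbon ring and is triple-bonded to N9, N9 carries the formal plus charge, and O1 on N9 carries the formal minus charge. In the right-hand molecule, C7 and C2 are triple-bonded to each other, C7 carries the dimethylamino group, and C2 carries a methyl group. So the two ends of the chain C5, N9, O1 each pick up one carbon of the alkyne: C5 goes to C7 and O1 goes to C2. That closes a ring. On the right of the arrow, O1, N9, C5, C7 and C2 make up a five-membered ring, and the formal charges are gone from the drawing. The substituents stay on their atoms: the three-membered ring on C5, the dimethylamino group on C7, the methyl group on C2.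

The step drawn here, read from left to right, is a 1,3-dipolar cycloaddition of a nitrile oxide to an alkyne.

Two conventions to keep straight when I reread this. For the energies, unless something else is named, barriers are counted from the complex of the two partners and given in electronic energy, in the gas phase, at B3LYP-D3(BJ)/def2-SVP. For the bonds, bond orders are Wiberg bond orders in the IAO basis.

Now along the path, keeping an eye on C5 and O1, the two atoms of the left-hand molecule that take on a new partner. Where does the transition state lie? The transition state comes at 24% of the stretch of the path in which the bonds change. For C5-C7 and O1-C2 at that saddle point, the calculation finds that at 24% of the stretch of the path in which the bonds change, the electronic energy at B3LYP-D3(BJ)/def2-SVP in the gas phase is 23.3 kcal/mol above the complex of the two partners, with C5-C7 at 2.32 Å (bond order 0.25), O1-C2 at 2.24 Å (0.22).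

How far have the two forming bonds come there, judged by bond order? The two forming bonds have made 20% of their change in bond order at the transition state, on average: by that measure (under 40% early, over 60% late) it is early; where it lies on the way, in per cent of the stretch, is another measure.

How high does that saddle point stand? In the calculation the climb comes out as a 23.3 kcal/mol barrier at B3LYP-D3(BJ)/def2-SVP in the gas phase, in electronic energy, above the complex of the two partners, and right beside it stands a 26.1 kcal/mol barrier at ωB97M-V/def2-TZVP//B3LYP-D3(BJ)/def2-SVP in the gas phase, in electronic energy, above the complex of the two partners.

The path has a single stage.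

Now C5 with C7 and O1 with C2 once more, at the next point worth writing down: in the computed path, at 98% of the stretch of the path in which the bonds change, the electronic energy at B3LYP-D3(BJ)/def2-SVP in the gas phase is 57.1 kcal/mol below the complex of the two partners, with C5-C7 at 1.54 Å (bond order 1.11), O1-C2 at 1.41 Å (1.08). The point at 98% of that stretch is not the path's end: its energy stands 16.3 kcal/mol above the minimum at the product end of the path. Across the step the calculation gives a -73.4 kcal/mol reaction energy at B3LYP-D3(BJ)/def2-SVP in the gas phase, in electronic energy, between the minima at the two ends of the path.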